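`CC(C)C[C@H:4]([CH3:9])[O:1][CH:3]=[O:8]>>CC(C)C[CH:4]=[CH2:9].[O:1]=[CH:3][OH:8]`

`Fc1ccccc1[C@@H:4]([CH3:9])[O:1][CH:3]=[O:8]>>Fc1ccccc1[CH:4]=[CH2:9].[O:1]=[CH:3][OH:8]`

As drawn, from left to right, either reaction is an ester pyrolysis (syn elimination of an acid from a carboxylic or carbonic ester).

Same core in both: a formate ester. C4 carries O1, the methyl carbon C9 and one hydrogen; O1 is joined to the formyl carbon C3, and C3 carries the carbonyl oxygen O8. H9 is one of the hydrogens on C9.

Bond changes, same for both reactions: the H9-O8 bond forms, the H9-C9 bond breaks and the C4-O1 bond breaks, all in the same step. C4-C9 rises to a double bond, O1-C3 rises to a double bond and C3-O8 drops to a single bond. At the transition state the reacting atoms H9, O8, C3, O1, C4 and C9 form a ring of six atoms.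

The one group that differs sits directly on C4, an atom that loses a bond to oxygen and ends up in a double bond. The isobutyl member has an isobutyl group there, attached through its methylene carbon. The 2-fluorophenyl member has a benzene ring there, with fluorine on the ring carbon next to the point of attachment.

Products: formic acid in both, with the former H9 on O8 and O1 as its carbonyl oxygen, plus a terminal alkene that keeps the group on C4.

The energies in both media rest on the geometries optimised in the gas phase; the numbers compared are electronic energies at B3LYP-D3(BJ)/def2-SVP; either member's barrier starts from the reactant at its lowest located minimum; two barriers that lie 1.0 kcal/mol or less apart count as too close to call.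

In the gas phase the calculation gives 46.6 kcal/mol for the isobutyl member and 43.5 kcal/mol for the 2-fluorophenyl member, a gap of 3.1 kcal/mol with the 2-fluorophenyl member as the lower.

For the isobutyl member the barrier in a conductor-like polarizable continuum model of acetonitrile is 45.5 kcal/mol, for the 2-fluorophenyl member it is 40.8 kcal/mol; the 2-fluorophenyl member's is the lower by 4.7 kcal/mol.

The isobutyl member's barrier moves by -1.1 kcal/mol from the gas phase to the conductor-like model of acetonitrile, the 2-fluorophenyl member's by -2.7 kcal/mol; with its sign, as the 2-fluorophenyl member's barrier less the isobutyl member's, the gap reads -3.1 kcal/mol and then -4.7 kcal/mol: a move of 1.6 kcal/mol.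

Taking the counted pairs of the class together, 195 pairs of 216 reactions, a single barrier moves by a median of 0.6 kcal/mol, the gap of a pair by a median of 0.6 kcal/mol, signs left aside; eight of ten gaps stay within 1.4 kcal/mol; among the 136 pairs with a called gap in the gas phase the order is the same in the conductor-like model of acetonitrile for 129, the other way round for none and too close to call for 7; this pair is one of those counted.

Where a further pair of the class comes in, take the gap in the gas phase as the estimate of the gap in the conductor-like model of acetonitrile, usually to within 1.4 kcal/mol; a single barrier moves no further here than a gap: 0.6 kcal/mol in the median against 0.6 kcal/mol; the 1.4 kcal/mol comes from the spread of the gaps' moves and says nothing of the error of the continuum model.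

This pair's own move of the gap, 1.6 kcal/mol, lies beyond the 1.4 kcal/mol that covers eight cases of ten; and the order stands: the lower barrier is the 2-fluorophenyl member's in the gas phase and in the conductor-like model of acetonitrile.

How often such an estimate holds was counted on some computed cases of the class; for further cases it may hold less often.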